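Which groups sit on or next to the reacting atoms of `N[C:2](O)=[O:8].C[O:9][CH2:5]C>>C[O:9][C@:2](N)(O)[O:8][CH2:5]C`? The molecule on the left is carbamic acid. Its carbon C2 bears an amino group and a hydroxyl group, carries no hydrogen, and is double-bonded to O8. The molecule beside it is ethyl methyl ether. Its oxygen O9 bears a methyl group and an ethyl group, and C5 is the methylene carbon of that ethyl group, with two hydrogens and a methyl group of its own. Neither molecule contains a ring, and no atom carries a formal charge.

Two carbon-oxygen bonds form, a carbon-oxygen bond breaks and a carbon-oxygen double bond becomes a single bond: this pattern the step shares with the other members of its class, steps that start from two molecules, all from a public data set, all recomputed alike. Of a structure only the changing bonds, and which of them have an atom in common, decide on membership; 10 non-hydrogen atoms is the largest member's size.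

Which atoms do these changes join? In the ether, C5-O9 breaks, parting the methoxy unit on O9 from the ethyl unit on C5. O9 is the oxygen that bonds to the carbonyl carbon: O9-C2 forms. C5 bonds to the carbonyl oxygen: C5-O8 forms, and C2-O8 drops to a single bond.

What shape do the reacting atoms take? At the saddle point, C2, O8, C5 and O9 form a ring of four atoms.

What is new in the product? C2 now bears a methoxy group through O9 and an ethoxy group through O8, and it is drawn as a stereocentre.

The geometries come from B3LYP-D3(BJ)/def2-SVP; the barriers, electronic energies in the gas phase, count from the separated molecules.

Between M06-2X/def2-TZVP and ωB97M-V/def2-TZVP this step's barrier moves by -3.5 kcal/mol: from 82.2 kcal/mol to 78.7 kcal/mol. Eight of ten of the 102 steps of its class computed alike show a move between -3.4 kcal/mol and -1.1 kcal/mol, with a median of -2.1 kcal/mol: this step lies under the lower end of that span. Add the class's median to a barrier at M06-2X/def2-TZVP: in eight of ten or more of these steps the sum lay within 1.3 kcal/mol of the barrier at ωB97M-V/def2-TZVP; on a next step of the class allow for as much. Left as it stands, this step's 82.2 kcal/mol at M06-2X/def2-TZVP lies 3.5 kcal/mol from its barrier at ωB97M-V/def2-TZVP; the class's median added gives a sum of 80.1 kcal/mol, 1.4 kcal/mol away: outside the allowance. This step belongs to the 102 steps counted.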